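In `C/[N+:4]([O-:5])=[CH:6]/c1cccs1.N#CC[CH:3]=[CH2:7]>>C[N:4]1[O:5][C@@H:3](CC#N)[CH2:7][C@H:6]1c1cccs1`, two bonds have to be made: C6-C7, which joins the carbon carrying the thiophene ring to the terminal methylene carbon of the alkene, and O5-C3, which joins the negatively charged oxygen to the alkene carbon carrying the cyanomethyl group. None has to be broken outright: C6-N4 and C7-C3 stand as double bonds on the left, and each drops to a single bond. As drawn, from left to right, this step is a 1,3-dipolar cycloaddition of a nitrone to an alkene. The product holds a five-membered ring of N4, O5, C3, C7 and C6, with the methyl group on N4. The transition state has the exo shape, with cyanomethyl as the reference group on the alkene. It and the minima on both sides were optimised at B3LYP-D3(BJ)/def2-SVP, and every other level in this account is a single point on those structures. How high is the barrier at the level of the geometry, and what reaction energy goes with it? How far from those numbers does each single-point level stand?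

The energies here share one convention: the setting, unless another is named: electronic energy, B3LYP-D3(BJ)/def2-SVP, the gas phase, with a barrier measured from the complex of the two partners. For the climb to the saddle point, the calculation gives a barrier that comes to 21.2 kcal/mol above the complex of the two partners, in electronic energy at B3LYP-D3(BJ)/def2-SVP in the gas phase. Beside it stands a reaction energy that comes to -11.3 kcal/mol between the minima at the two ends of the path, in electronic energy at B3LYP-D3(BJ)/def2-SVP in the gas phase.

Two single-point levels share the functional family of the geometry's level and carry another basis set. The one with the split-valence basis yields a barrier that comes to 25.4 kcal/mol above the complex of the two partners, in electronic energy at B3LYP/6-31G(d)//B3LYP-D3(BJ)/def2-SVP in the gas phase. With it comes a reaction energy that comes to -10.7 kcal/mol between the minima at the two ends of the path, in electronic energy at B3LYP/6-31G(d)//B3LYP-D3(BJ)/def2-SVP in the gas phase. Set beside the starting figure, with B3LYP-D3(BJ)/def2-SVP as the reference, B3LYP/6-31G(d)//B3LYP-D3(BJ)/def2-SVP gives a barrier, counted from the complex of the two partners, that is 4.2 kcal/mol higher, in electronic energy in the gas phase. The triple-zeta basis brings a barrier that comes to 24.7 kcal/mol above the complex of the two partners, in electronic energy at B3LYP-D3(BJ)/def2-TZVP//B3LYP-D3(BJ)/def2-SVP in the gas phase. Its companion figure is a reaction energy that comes to -6.6 kcal/mol between the minima at the two ends of the path, in electronic energy at B3LYP-D3(BJ)/def2-TZVP//B3LYP-D3(BJ)/def2-SVP in the gas phase. For this pair of levels, with B3LYP-D3(BJ)/def2-SVP as the reference, B3LYP-D3(BJ)/def2-TZVP//B3LYP-D3(BJ)/def2-SVP gives a barrier, counted from the complex of the two partners, that is 3.5 kcal/mol higher, in electronic energy in the gas phase.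

A further level changes the functional and retains the basis set of the geometry's level. The result is a barrier that comes to 19.1 kcal/mol above the complex of the two partners, in electronic energy at PBE0-D3(BJ)/def2-SVP//B3LYP-D3(BJ)/def2-SVP in the gas phase. Next to that barrier stands a reaction energy that comes to -19.2 kcal/mol between the minima at the two ends of the path, in electronic energy at PBE0-D3(BJ)/def2-SVP//B3LYP-D3(BJ)/def2-SVP in the gas phase. Here, with B3LYP-D3(BJ)/def2-SVP as the reference, PBE0-D3(BJ)/def2-SVP//B3LYP-D3(BJ)/def2-SVP gives a barrier, counted from the complex of the two partners, that is 2.1 kcal/mol lower, in electronic energy in the gas phase.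

Two levels remain, each with a functional of its own on a triple-zeta basis. The calculation arrives at a barrier that comes to 23.9 kcal/mol above the complex of the two partners, in electronic energy at M06-2X/def2-TZVP//B3LYP-D3(BJ)/def2-SVP in the gas phase. The end points of the path then stand at a reaction energy that comes to -18.1 kcal/mol between the minima at the two ends of the path, in electronic energy at M06-2X/def2-TZVP//B3LYP-D3(BJ)/def2-SVP in the gas phase. In terms of the shift, with B3LYP-D3(BJ)/def2-SVP as the reference, M06-2X/def2-TZVP//B3LYP-D3(BJ)/def2-SVP gives a barrier, counted from the complex of the two partners, that is 2.7 kcal/mol higher, in electronic energy in the gas phase. The last single point supplies a barrier that comes to 26.0 kcal/mol above the complex of the two partners, in electronic energy at ωB97X-D/def2-TZVP//B3LYP-D3(BJ)/def2-SVP in the gas phase. Paired with it is a reaction energy that comes to -16.2 kcal/mol between the minima at the two ends of the path, in electronic energy at ωB97X-D/def2-TZVP//B3LYP-D3(BJ)/def2-SVP in the gas phase. For this final level, with B3LYP-D3(BJ)/def2-SVP as the reference, ωB97X-D/def2-TZVP//B3LYP-D3(BJ)/def2-SVP gives a barrier, counted from the complex of the two partners, that is 4.8 kcal/mol higher, in electronic energy in the gas phase.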